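The question is how high the barrier of this step stands, and how its number changes with the way it is counted. Drawn in full, the step is `N#CC[N:4]=[N+:9]=[N-:1].COC(=O)c1ccc([C:6]#[CH:8])cc1>>COC(=O)c1ccc(-[c:6]2[n:1][n:9][n:4](CC#N)[cH:8]2)cc1`. On the azide, N4 bears a methylene group that carries the cyano group, N1 is the terminal nitrogen, and N9 stands between them. On the alkyne, C8 bears a hydrogen and C6 bears a benzene ring, which carries the ester group para to C6. Two bonds form, N4-C8 and N1-C6. The product `COC(=O)c1ccc(-c2cn(CC#N)nn2)cc1` holds a five-membered ring with three nitrogens. As drawn, from left to right, this step is a 1,3-dipolar cycloaddition of an azide to an alkyne.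

How high does the saddle point of this step stand? From which starting point is that height counted? What becomes of it at other levels on the same geometries?

Unless something else is named, an energy here is an electronic energy at ωB97M-V/def2-TZVP on geometries from B3LYP-D3(BJ)/def2-SVP in the gas phase and a barrier is counted from the separated molecules. For this saddle point the calculation arrives at a barrier of 19.7 kcal/mol at ωB97M-V/def2-TZVP//B3LYP-D3(BJ)/def2-SVP in the gas phase, in electronic energy, above the separated molecules.

The first matter is the starting point. The separated molecules are one zero. The minimum at the reactant end of the path, the complex of the two partners, is a starting point of its own. In the calculation the same saddle point carries a barrier of 23.9 kcal/mol at ωB97M-V/def2-TZVP//B3LYP-D3(BJ)/def2-SVP in the gas phase, in electronic energy, above the complex of the two partners. How far apart do the two zeros lie at the level of the geometries? Counted from the complex of the two partners the barrier in electronic energy at B3LYP-D3(BJ)/def2-SVP in the gas phase is 5.9 kcal/mol higher than counted from the separated molecules. Keep basis-set superposition in mind: with a double-zeta basis, partners that sit close use each other's basis functions, so the complex and the saddle point both come out a few kcal/mol too low relative to the separated molecules.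

The second matter is the level of theory: the geometries stay as they are, and the energies are taken anew. With the saddle point and the minima on both sides kept as optimised at B3LYP-D3(BJ)/def2-SVP, the barrier in electronic energy above the separated molecules in the gas phase comes to 14.3 kcal/mol at B3LYP-D3(BJ)/def2-SVP, 14.1 kcal/mol at PBE0-D3(BJ)/def2-SVP, 17.1 kcal/mol at PBE0-D3(BJ)/def2-TZVP and 19.7 kcal/mol at ωB97M-V/def2-TZVP. How far do these values move? Going from B3LYP-D3(BJ)/def2-SVP to PBE0-D3(BJ)/def2-SVP//B3LYP-D3(BJ)/def2-SVP, in electronic energy in the gas phase, moves the barrier, counted from the separated molecules, by 0.2 kcal/mol: the two values count as about the same. Next, going from B3LYP-D3(BJ)/def2-SVP to PBE0-D3(BJ)/def2-TZVP//B3LYP-D3(BJ)/def2-SVP, in electronic energy in the gas phase, raises the barrier, counted from the separated molecules, by 2.8 kcal/mol.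

Where does the step lead? The ring closure comes with a reaction energy of -69.0 kcal/mol at B3LYP-D3(BJ)/def2-SVP in the gas phase, in electronic energy, between the minima at the two ends of the path. The step also has a reaction energy of -70.0 kcal/mol at ωB97M-V/def2-TZVP//B3LYP-D3(BJ)/def2-SVP in the gas phase, in electronic energy, between the minima at the two ends of the path.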